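The two reacting molecules can be read directly from their drawings. In the alkyne `Fc1cc(F)cc(C[C:5]#[CH:1])c1`, C1 is the terminal carbon and carries one hydrogen, while C5 carries the methylene group of the difluorobenzyl substituent. That methylene group stands between the triple bond and the ring, and the two fluorines sit on the ring. In the dipole `[CH2:4]=[N+:2]=[N-:7]`, C4 carries two hydrogens and is bonded to the central nitrogen N2, which bears the formal positive charge. The terminal nitrogen N7 bears the formal negative charge.

Two ends of the dipole meet two ends of the alkyne, and this allows two orientations. Two bonds form on each path, and the bonds differ from one path to the other. The path named substituted carbon at nitrogen is `[CH2:4]=[N+:2]=[N-:7].Fc1cc(F)cc(C[C:5]#[CH:1])c1>>Fc1cc(F)cc(C[C:5]2=[CH:1][CH2:4][N:2]=[N:7]2)c1`. It forms C4-C1 and N7-C5, and its product is `Fc1cc(F)cc(CC2=CCN=N2)c1`. The path named substituted carbon at carbon is `[CH2:4]=[N+:2]=[N-:7].Fc1cc(F)cc(C[C:5]#[CH:1])c1>>Fc1cc(F)cc(C[C:5]2=[CH:1][N:7]=[N:2][CH2:4]2)c1`. It forms C4-C5 and N7-C1, and its product is `Fc1cc(F)cc(C[C:5]2=[CH:1][N:7]=[N:2][CH2:4]2)c1`. Each product holds a five-membered ring with a double bond between C1 and C5. On both paths C4-N2 drops to a single bond, and the reacting atoms form a ring of five atoms at the transition state.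

The forecaster reasoned that the benzyl group would shield C5. The forecaster pictured the dipole with its largest frontier-orbital amplitude on C4. It reasoned that the accepting orbital of the alkyne should have its larger coefficient on the bare carbon C1. The forecaster expected that the nucleophilic carbon C4 would bond to C1, and that N7 would take C5. On the rival path C4 would have to reach the shielded carbon C5, and N7 would have to bond to C1. The forecaster thought that this pairing would mismatch both the orbital pattern and the shielding. The forecaster expected that the substituted carbon at nitrogen path would have the lower barrier.

Unless the sentence names something else, read every energy as electronic energy at ωB97M-V/def2-TZVP on geometries from B3LYP-D3(BJ)/def2-SVP in the gas phase and every barrier as measured from the separated molecules. The blind forecast that the substituted carbon at nitrogen path would have the lower barrier does not hold: the barrier in electronic energy above the separated molecules at ωB97M-V/def2-TZVP//B3LYP-D3(BJ)/def2-SVP in the gas phase on the substituted carbon at nitrogen path, 16.7 kcal/mol, and that on the substituted carbon at carbon path, 16.7 kcal/mol, are about the same. The barrier in electronic energy above the separated molecules at ωB97M-V/def2-TZVP//B3LYP-D3(BJ)/def2-SVP in the gas phase of the substituted carbon at carbon path and that of the substituted carbon at nitrogen path lie 0.0 kcal/mol apart, which counts as about the same. The substituted carbon at nitrogen path and the substituted carbon at carbon path lie too close to name a winner.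

The next question concerns the inside of the two saddle points. For that comparison, charges are IAO charges and bond orders are Wiberg bond orders in the IAO basis, at B3LYP-D3(BJ)/def2-SVP. Set side by side, the two paths are about the same in the mean share of their change in bond order that the two forming bonds have made, the charge on C4 and the synchronicity, all at the transition state. As to position, the transition state is early in both paths. The atoms of the alkyne and the terminal nitrogen come next, and the calculation has a charge of -0.24 e on C1 at the transition state of the substituted carbon at nitrogen path, a charge of -0.06 e on C5 and a charge of -0.11 e on N7. The same three atoms on the rival route carry a charge of -0.26 e on C1 at the transition state of the substituted carbon at carbon path, a charge of -0.06 e on C5 and a charge of -0.09 e on N7.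

The two products differ in how the ring atoms are joined, and for these products the reaction energy in electronic energy between the separate, relaxed molecules of the two sides at ωB97M-V/def2-TZVP//B3LYP-D3(BJ)/def2-SVP in the gas phase on the substituted carbon at carbon path, -56.4 kcal/mol, is higher than that on the substituted carbon at nitrogen path, -58.5 kcal/mol. A second comparison of the barriers uses the level of the geometries: the barrier in electronic energy above the separated molecules at B3LYP-D3(BJ)/def2-SVP in the gas phase on the substituted carbon at nitrogen path, 13.3 kcal/mol, and that on the substituted carbon at carbon path, 13.3 kcal/mol, are about the same.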